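`O=Cc1cccc([C:4]#[N+:9][S-:5])c1.CO[CH:8]=[CH2:6]>>CO[C@H:8]1[C:4](c2cccc(C=O)c2)=[N:9][S:5][CH2:6]1`

`O=C(c1cccc([C:4]#[N+:9][S-:5])c1)C(F)(F)F.CO[CH:8]=[CH2:6]>>CO[C@H:8]1[C:4](c2cccc(C(=O)C(F)(F)F)c2)=[N:9][S:5][CH2:6]1`

The two reactions drawn here belong to one class: read from left to right, each is a 1,3-dipolar cycloaddition of a nitrile sulfide to an alkene.

One group differs: the formyl member has a formyl group on the benzene ring, and the trifluoroacetyl member has a trifluoroacetyl group at that ring position, with a trifluoromethyl group in place of the formyl hydrogen. Note the position: the group is meta to the ring carbon carrying C4, on no reacting atom and next to none. Everything else is common to the two reactions. The first reactant in each is an aryl nitrile sulfide, with C4 attached to the ring, C4 triple-bonded to N9, and N9 bonded to S5. Formal charges: plus on N9, minus on S5. The partner in each is methyl vinyl ether, where C8 carries the methoxy group and is double-bonded to the terminal methylene carbon C6. Two bonds form: C4-C8 and S5-C6. C8-C6 drops to a single bond. C4-N9 is drawn triple in the nitrile sulfide and double in the product. No bond is drawn as breaking. Each product has a five-membered ring of C4, N9, S5, C6 and C8. The aryl group stays on C4, the methoxy group stays on C8, which is now a stereocentre, and the formyl or trifluoroacetyl group stays on the benzene ring.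

The zero of both barriers is the separated molecules; all barriers here come from one level, B3LYP-D3(BJ)/def2-SVP, in the gas phase; both kinds of energy rest on the geometries computed at B3LYP-D3(BJ)/def2-SVP, and the harmonic frequencies are computed there too; gaps of 1.0 kcal/mol or less are left uncalled; 298.15 K and 1 atm, ideal gas, are the conditions of the free energies; at the saddle point the two molecules move as one: of two molecules' translation and rotation only one molecule's is left, and the free energy counts that loss where the electronic energy does not.

In electronic energy the calculation gives 7.4 kcal/mol for the formyl member and 6.3 kcal/mol for the trifluoroacetyl member: the trifluoroacetyl member has the lower barrier, by 1.1 kcal/mol.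

In free energy one finds a barrier of 20.9 kcal/mol for the formyl member and of 19.9 kcal/mol for the trifluoroacetyl member; the gap, 1.0 kcal/mol, is too close to call.

With the change of the kind of energy the formyl member's barrier moves by +13.5 kcal/mol and the trifluoroacetyl member's by +13.6 kcal/mol; taken as the trifluoroacetyl member's barrier less the formyl member's, the gap is -1.1 kcal/mol in electronic energy and -1.0 kcal/mol in free energy, a move of 0.1 kcal/mol.

For the 522 pairs counted in this class, which 364 reactions make up, by size, the median move is 13.0 kcal/mol for a barrier and 0.5 kcal/mol for a gap, and eight gaps of ten move by 1.0 kcal/mol or less; 284 of the pairs have a gap that is called in electronic energy: in free energy the order is kept in 229 of these, turned round in 1 and too close to call in 54; this pair is one of those counted.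

When a further pair of the class is taken up, take the gap in electronic energy as the estimate of the gap in free energy, usually to within 1.0 kcal/mol; the barriers themselves move at least twice as far: 13.0 kcal/mol in the median against 0.5 kcal/mol; these numbers leave aside how near the harmonic treatment comes to the truth.

This pair's gap moves by 0.1 kcal/mol, within the allowance of 1.0 kcal/mol; the pair's order, called in electronic energy, comes too close to call in free energy.

How often such an estimate holds was counted on some computed cases of the class; for further cases it may hold less often.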